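The groups around the reacting atoms can be read directly from the drawings. The nitrile sulfide `FC(F)[C:6]#[N+:1][S-:2]` carries a difluoromethyl group on C6, and C6 is joined by a triple bond to N1, which is bonded in turn to the terminal sulfur S2. As drawn, N1 has a positive formal charge and S2 a negative one. The alkene `COC(=O)O[CH:5]=[C:8](C)C` has two different ends: C5 bears one hydrogen and the oxygen of a methyl carbonate group, while C8 bears two methyl groups and no hydrogen.

The reaction as drawn is `FC(F)[C:6]#[N+:1][S-:2].COC(=O)O[CH:5]=[C:8](C)C>>COC(=O)O[C@@H:5]1[C:6](C(F)F)=[N:1][S:2][C:8]1(C)C`. In the product, C6 is bonded to C5 and S2 is bonded to C8. The chain of C6, N1 and S2 supplies three ring atoms, C5 and C8 supply two, and the product `COC(=O)O[C@@H:5]1[C:6](C(F)F)=[N:1][S:2][C:8]1(C)C` therefore has a five-membered ring as drawn. Two bonds form in the same step, C6-C5 and S2-C8, and no bond is drawn as breaking. C5-C8 drops to a single bond. The link between C6 and N1 is a triple bond in the reactant and a double bond in the product, and the formal charges are absent from the drawing of the product.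

The substituents stay where they were. C6 keeps the difluoromethyl group. C5 keeps its hydrogen and the carbonate oxygen, and it is a stereocentre in the product, drawn as one configuration. C8 keeps both methyl groups and has S2 and C5 as its other neighbours. The sulfur is thus bonded to the carbon with the two methyl groups, and the nitrile carbon to the carbon with the oxygen. The opposite pairing of ends gives a different regioisomer, which lies outside this discussion.

The drawings settle the connectivity and leave open the height of the barrier. What comes next concerns one saddle point and the minima on either side of it.

Energies are electronic, at B3LYP-D3(BJ)/def2-SVP; the barrier is counted from the complex of the two partners; each number in a solvent rests on single points at the gas-phase geometries and is set against the gas phase; 0.5 kcal/mol or less counts as about the same. For this step the calculation gives a barrier of 14.8 kcal/mol in the gas phase. In acetonitrile the conductor-like model lowers the barrier by 0.6 kcal/mol and SMD lowers it by 0.6 kcal/mol. In toluene the conductor-like model lowers the barrier by 0.3 kcal/mol and SMD leaves it unchanged to the tenth of a kcal/mol: both count as about the same as in the gas phase. Acetonitrile and toluene leave the barrier about where the other does, 0.3 kcal/mol apart, both in the conductor-like model. By charge is meant the IAO charge. The labelled atoms are C5, C6 and C8, the nitrogen N1 and the sulfur S2 of the drawn structures, and at them C6-C5 and S2-C8 form, C5-C8 drops to a single bond and C6-N1 drops to a double bond. The labelled atoms bear about as much charge, whatever its sign, at the transition state as at the reactant end of the path. Take 100 steps computed alike whose labelled atoms bear about as much charge, signs aside, at the transition state: acetonitrile in the conductor-like model lowers the barrier in 46 of them, leaves it about the same in 36 and raises it in 18; this step is among the 46 with the lower barrier; in SMD acetonitrile lowers this step's barrier.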